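`C=C/[CH:3]=[N+:8](/C)[CH2-:9].NC(=O)[CH:2]=[CH2:5]>>C=C[C@H:3]1[N:8](C)[CH2:9][C@@H:2](C(N)=O)[CH2:5]1`

`C=C/[CH:3]=[N+:8](/C)[CH2-:9].C[Se][CH:2]=[CH2:5]>>C=C[C@H:3]1[N:8](C)[CH2:9][C@@H:2]([Se]C)[CH2:5]1`

One class holds both reactions shown: taken from left to right as drawn, either one is a 1,3-dipolar cycloaddition of an azomethine ylide to an alkene.

The carbamoyl member bears a carbamoyl group on C2 where the methylseleno member bears a methylseleno group; this is the single change between the two reactions. Two molecules stand on the left-hand side of each reaction. One, common to both, is an azomethine ylide with the atom chain C3, N8, C9, a formal positive charge on N8, a formal negative charge on C9, a vinyl group on C3 and a methyl group on N8. The other is an alkene with C5 as its methylene end and C2 as the carbon that bears the varied group. One molecule stands on the right-hand side of each reaction: a ring of five atoms, made up of N8, C3, C5, C2 and C9. The new bonds in both reactions are C3-C5 and C9-C2. C5-C2 drops to a single bond, C3-N8 drops to a single bond, and the two formal charges are gone. The varied group sits directly on C2, an atom whose bonds change: on an alkene carbon on the left-hand side and on a ring carbon on the right-hand side. Its point of attachment is the carbonyl carbon in the carbamoyl member and selenium in the methylseleno member.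

One definition serves both members: right-hand side less left-hand side, taken between the separate, relaxed molecules of the two sides; which member has the lower, that is the more negative, reaction energy is said only for differences above 1.0 kcal/mol; the reaction energies compared are electronic ones, from the single level B3LYP-D3(BJ)/def2-SVP; the same structures, those optimised in the gas phase, are used in both media.

Taken in the gas phase, the reaction energy is -64.1 kcal/mol in the carbamoyl member's case and -60.7 kcal/mol in the methylseleno member's: the carbamoyl member is lower in reaction energy by 3.4 kcal/mol.

In a conductor-like polarizable continuum model of toluene the reaction energy of the carbamoyl member is -61.5 kcal/mol and that of the methylseleno member -58.7 kcal/mol: the carbamoyl member is lower in reaction energy by 2.8 kcal/mol.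

On paper, the methylseleno member's reaction forwards and the carbamoyl member's backwards add up to an exchange, whose energy is the methylseleno member's reaction energy less the carbamoyl member's.

Putting the conductor-like model of toluene in place of the gas phase shifts the carbamoyl member's reaction energy by +2.6 kcal/mol and the methylseleno member's by +2.0 kcal/mol; with its sign, the difference is +3.4 kcal/mol before and +2.8 kcal/mol after the change, 0.6 kcal/mol apart.

In this class, where 381 pairs of 354 reactions are counted, this change of medium shifts a reaction energy by 2.3 kcal/mol and the difference within a pair by 0.3 kcal/mol, median sizes; in eight pairs out of ten the difference changes by at most 0.5 kcal/mol; of 298 pairs with a lower member in the gas phase, that member is still the lower in the conductor-like model of toluene in 288, the other one in none, and the call is too close in 10; this pair was itself counted.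

For a pair of the class that was not counted, the difference in the conductor-like model of toluene can be put equal to the one in the gas phase, a rule that is off by 0.5 kcal/mol or less eight times out of ten; of the 298 ranked pairs the ranking survives in 288; the 0.3 kcal/mol of a difference compares with 2.3 kcal/mol for a reaction energy on its own: at least double; the counts compare one setting with the other and give no verdict on the continuum model.

For this pair the rule is off by 0.6 kcal/mol, a miss outside the 0.5 kcal/mol that covers eight pairs in ten; and the carbamoyl member keeps the lower reaction energy from the gas phase to the conductor-like model of toluene.

How often such an estimate holds was counted on some computed cases of the class; for further cases it may hold less often.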